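`C=C[C:9](C(=O)OC)=[N+:4]=[N-:7].c1cc([C:2]#[CH:8])co1`

Five atoms make up the ring in which the bonds change: C9, N4 and N7 from the diazo compound, C8 and C2 from the alkyne. The reaction as drawn is `C=C[C:9](C(=O)OC)=[N+:4]=[N-:7].c1cc([C:2]#[CH:8])co1>>C=C[C@@:9]1(C(=O)OC)[N:4]=[N:7][CH:8]=[C:2]1c1ccoc1`. As drawn, from left to right, this step is a 1,3-dipolar cycloaddition of a diazo compound to an alkyne.

Reading it as someone who has to make this ring, I go atom by atom. In `C=C[C:9](=[N+:4]=[N-:7])C(=O)OC` C9 carries a vinyl group and the ester group, and it is joined to N4, which is joined to the end nitrogen N7. In `[CH:8]#[C:2]c1ccoc1` the furan ring stands on C2, and C8 is the end carbon with its one hydrogen. The drawing asks for two new bonds: C9-C2 forms and N7-C8 forms. C9-N4 drops to a single bond. C2-C8, drawn triple in the alkyne, is drawn double in the ring of `C=C[C@@:9]1(C(=O)OC)[N:4]=[N:7][CH:8]=[C:2]1c1ccoc1`. That ring runs C9, N4, N7, C8, C2 and back to C9. In it, C9 bears four groups: the vinyl group, the ester group, N4 and C2. The furan ring stays on C2 and the one hydrogen stays on C8.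

What I want from the calculation is plain: what the step costs, and where on the way the top lies. Energies are given in electronic energy at B3LYP-D3(BJ)/def2-SVP in the gas phase and a barrier is counted from the complex of the two partners, unless something else is named. By bond order is meant the Wiberg bond order in the IAO basis.

The pairs to watch are C9 with C2 and N7 with C8. For these pairs, once 2% of the stretch of the path in which the bonds change lies behind, the electronic energy at B3LYP-D3(BJ)/def2-SVP in the gas phase has come to 14.5 kcal/mol above the complex of the two partners; C9-C2 measures 2.71 Å (bond order 0.04), N7-C8 measures 2.43 Å (0.08).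

Where does the transition state lie? The transition state is reached at 35% of the stretch of the path in which the bonds change.

How far have the bond changes come at that point? Judged by how far the bond changes have come at the transition state, 30% on average (under 40% early, over 60% late), the transition state is early; the per cent of the stretch says where it lies on the way, which is another measure.

And how high is the climb to it? The calculation gives a barrier of 24.5 kcal/mol at B3LYP-D3(BJ)/def2-SVP in the gas phase, in electronic energy, above the complex of the two partners. Beside it stands a barrier of 28.1 kcal/mol at ωB97M-V/def2-TZVP//B3LYP-D3(BJ)/def2-SVP in the gas phase, in electronic energy, above the complex of the two partners.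

The path has a single stage.

Look again at C9 and C2, and at N7 and C8: once 97% of the stretch of the path in which the bonds change lies behind, the electronic energy at B3LYP-D3(BJ)/def2-SVP in the gas phase has come to 19.2 kcal/mol below the complex of the two partners; C9-C2 measures 1.63 Å (bond order 0.88), N7-C8 measures 1.45 Å (1.08).

From the point at 97% of that stretch the energy has 12.3 kcal/mol yet to fall to the minimum at the product end of the path. The step comes with a -31.5 kcal/mol reaction energy at B3LYP-D3(BJ)/def2-SVP in the gas phase, in electronic energy, between the minima at the two ends of the path.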